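Student: In `COC(=O)[C:6]1=[C:1](c2cc(F)cc(F)c2)[N:5](C)[C:4](=[O:2])[C:10]1=[O:8]>>COC(=O)[C:6](/[C:1](c1cc(F)cc(F)c1)=[N:5]/C)=[C:10]=[O:8].[C-:4]#[O+:2]`, which bonds are made and which are broken?

Tutor: Two bonds break, N5-C4 and C4-C10, and no two atoms that are unbonded in the reactant are joined in the products. As drawn, from left to right, this step is a loss of carbon monoxide from a pyrrole-2,3-dione to an imidoylketene.

Take the reactant from its drawing. It holds a five-membered ring of one nitrogen and four carbons. N5 carries a methyl group and is bonded to C1 and to C4. C4 is a carbonyl carbon, double-bonded to O2, and its other ring neighbour is C10, a second carbonyl carbon, double-bonded to O8. C10 is bonded to C6, which carries a methyl ester group and shares the ring double bond with C1. C1 carries a difluorophenyl group, with a fluorine atom on each meta position of that aryl ring.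

Two molecules stand on the product side. The small one is carbon monoxide, made up of C4 and O2. C4-O2 rises to a triple bond, drawn with a formal negative charge on C4 and a formal positive charge on O2. The large one is an open chain. N5-C1 rises to a double bond, and this is the imine unit of the product, with the methyl group on its nitrogen and the aryl group on its carbon. C6-C1 drops to a single bond. C10-C6 rises to a double bond. C10 is now the ketene carbon, with two double bonds, one to C6 and one to O8.

A reaction energy is the difference between the separate, relaxed molecules of the two sides; all energies are electronic energies in the gas phase; one set of geometries, optimised at B3LYP-D3(BJ)/def2-SVP, serves both levels. This step's reaction energy reads 38.8 kcal/mol at B3LYP-D3(BJ)/def2-SVP and 29.6 kcal/mol at B3LYP-D3(BJ)/def2-TZVP: the reaction energy shifts by -9.2 kcal/mol. Among the 226 steps counted for this class, the median shift is -9.1 kcal/mol and eight of ten fall between -9.6 kcal/mol and -8.5 kcal/mol; this step, one of those counted, lies inside that span. With a further step of this class in hand, take 9.1 kcal/mol off the value at B3LYP-D3(BJ)/def2-SVP, and the result estimates that step's reaction energy at B3LYP-D3(BJ)/def2-TZVP; 0.6 kcal/mol is the margin (how far that span reaches from its median); that margin is on the change of level alone. On this step: 38.8 kcal/mol less 9.1 kcal/mol gives 29.7 kcal/mol, where B3LYP-D3(BJ)/def2-TZVP gives 29.6 kcal/mol; the two values lie 0.1 kcal/mol apart, inside the margin.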